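`C[C:2](O)([C:5](N)=[O:6])[C:4](N)=O`

The carbon C2 in `C[C:2](O)([C:5](N)=[O:6])[C:4](N)=O` carries a methyl group, a hydroxyl group and two carbamoyl groups, whose carbonyl carbons are C4 and C5. C5 holds the carbonyl oxygen O6 and a nitrogen, and C4 likewise holds an oxygen and a nitrogen. The drawn product is `C/[C:2](O)=[C:5](/N)[O:6][C:4](N)=O`, in which C2 keeps its methyl and hydroxyl groups and C5 keeps its nitrogen, while O6 now carries C4 with that carbon's own oxygen and nitrogen. Reading the two drawings against each other, C4-O6 forms and C2-C4 breaks, C2-C5 rises to a double bond, and C5-O6 drops to a single bond. The group built on C4 changes its point of attachment from C2 to O6. The atoms C2, C5, O6 and C4 make up the ring of four atoms that the reacting centres form at the transition state.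

From these structures the forecaster reasoned that a shift through such a ring should be intrinsically costly. It argued that a strong carbon-carbon bond would have to break, while the receiving oxygen would be only a weak nucleophile. The forecaster thought that the nitrogen on C5 should push electron density onto O6, and that the hydroxyl on C2 should help the new double bond. The forecaster expected O6 to add to C4 in the manner of a nucleophilic addition, building tetrahedral character there. Only then should the C2-C4 bond stretch and release, so the forecaster concluded that bond formation would run ahead of cleavage. That order would give a path in two stages, with an addition-like phase and a cleavage-like phase on either side of a single transition state. The forecaster judged that the reaction should be uphill, since two stable amides and a tertiary alcohol would be exchanged for an alkene bearing an enol carbamate. Such a reaction should have a late transition state, with the carbon-carbon bond substantially broken. The forecaster inferred its figure for the barrier from the ring, the strong bond and the uphill balance.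

Two conventions apply to what comes next. Unless something else is named, an energy here is an electronic energy at B3LYP-D3(BJ)/def2-SVP in the gas phase, and a barrier is counted from the minimum at the reactant end of the path. By bond order is meant the Wiberg bond order in the IAO basis.

The first place to look is at the two atoms O6 and C4, and at the bond joining C2 to C4. At 1% of the stretch of the path in which the bonds change the electronic energy at B3LYP-D3(BJ)/def2-SVP in the gas phase is 29.9 kcal/mol above the minimum at the reactant end of the path, with C4-O6 at 2.25 Å (bond order 0.05), C2-C4 at 1.66 Å (0.84).

The next question is where along this stretch the saddle point lies. The transition state comes at 52% of the stretch of the path in which the bonds change. For the location of the saddle point, the blind forecast that the transition state would be late holds: judged by how far the bond changes have come, the transition state is late.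

How high does that saddle point stand? The calculation arrives at a 76.7 kcal/mol barrier in electronic energy above the minimum at the reactant end of the path at B3LYP-D3(BJ)/def2-SVP in the gas phase. Beside it stands a 76.3 kcal/mol barrier in electronic energy above the minimum at the reactant end of the path at ωB97M-V/def2-TZVP//B3LYP-D3(BJ)/def2-SVP in the gas phase. The blind forecast of 43.0 kcal/mol for the barrier in electronic energy above the minimum at the reactant end of the path at B3LYP-D3(BJ)/def2-SVP in the gas phase lies 33.7 kcal/mol under the calculated value.

How do the two bonds compare along the stretch? C4-O6 is half changed at 49% of the stretch of the path in which the bonds change, and C2-C4 is half changed at 45% of that stretch. The blind forecast that C4-O6 would change before C2-C4 along the path stays open: the calculation does not settle it. Regarding the course of the path as a whole, the forecast that the path would run in two stages does not hold: along the path the bonds change in one stage.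

Beyond the saddle point one more place deserves a look, with the same two bonds in view. At 98% of the stretch of the path in which the bonds change the electronic energy at B3LYP-D3(BJ)/def2-SVP in the gas phase is 56.0 kcal/mol above the minimum at the reactant end of the path, with C4-O6 at 1.41 Å (bond order 0.91), C2-C4 at 2.57 Å (0.02). At 98% of that stretch the path is not yet at its end: the energy there lies 29.2 kcal/mol above the minimum at the product end of the path. The calculation gives a reaction energy in electronic energy between the minima at the two ends of the path at B3LYP-D3(BJ)/def2-SVP in the gas phase that comes to 26.8 kcal/mol.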